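The forecaster thought at once of a shift of a carbon group from carbon to its neighbouring nitrogen. The starting material is `[H]/N=C(\C=C)C(C)N=O` and the product is `[H]/N=C(C=C)/[N+]([O-])=C/C`. With labels on the reacting atoms the step is `[H]/N=[C:5](\C=C)[CH:6](C)[N:7]=[O:9]>>[H]/N=[C:5](C=C)/[N+:7]([O-:9])=[CH:6]/C`.

What the drawings say is quickly told. C5 is the imine carbon, and it also carries the vinyl group. C6 is the saturated carbon next to it, with a methyl group, a hydrogen and the nitroso nitrogen N7. O9 is the nitroso oxygen. In the product C5 has left C6 and sits on N7. So C6-C5 breaks and C5-N7 forms. C6-N7 rises to a double bond, and N7-O9 drops to a single bond, with a formal positive charge on N7 and a formal negative charge on O9. Nothing else in the molecule is redrawn.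

The forecaster pictured a single bridged arrangement in which C5 would hang between C6 and N7. It reasoned that the flat, conjugated migrating carbon could cope with such a bridging position. It reasoned further that the lone pair on N7 should make that atom a fair place to land. The forecaster argued all the same that cutting a carbon-carbon single bond in a neutral closed-shell molecule should be costly, and it expected a barrier to go with that cost. The forecaster assumed that C5 would stand equally distant from its old and its new partner, both contacts being stretched. The forecaster concluded that the transition state would be central.

Now to the computed saddle point, starting with its geometry. C5, C6 and N7 make up a three-membered ring there, and O9 stays outside it. The bond being given up starts from a C6-C5 distance of 1.53 Å at the reactant end of the path, and the optimised structure shows a C6-C5 distance of 1.90 Å at the transition state. The forecast of 1.95 Å for C6-C5 was 0.05 Å too long, which counts as a hit.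

The new contact to nitrogen comes next. At the saddle point there is a C5-N7 distance of 1.71 Å, on the way to a C5-N7 distance of 1.47 Å at the product end of the path. On that distance, the blind forecast of 1.95 Å for C5-N7 at the transition state was 0.24 Å too long.

Lengths are one way of looking at the bridge, and the sharing of electrons is another. A word on conventions: the bond orders are of Wiberg's kind, in the IAO basis and the charges are IAO charges, at B3LYP-D3(BJ)/def2-SVP. The migrating carbon is tied to its two partners by a bond order of 0.53 for C5-N7 at the transition state and a bond order of 0.44 for C6-C5. The two bonds that only change their order appear with a bond order of 1.22 for C6-N7 and a bond order of 1.47 for N7-O9. Expressed as progress, C5-N7 stands at 58% of its change in bond order, and C6-C5 stands at 55% of its change in bond order. As for the course of the migration, the path runs in one stage, and along the path C5-N7 and C6-C5 change together. Averaged over the pair, the two forming and breaking bonds have made 56% of their change in bond order on average at the transition state. Where does that put the saddle point along the path? The blind forecast that the transition state would be central holds: this is a central transition state.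

The charges on the three ring atoms can be read in pairs, starting point against saddle point. For the migrating carbon the analysis has 0.17 e on C5 at the reactant end of the path and 0.22 e on C5 at the transition state. For the nitrogen it has 0.07 e on N7 at the reactant end of the path and 0.11 e on N7 at the transition state. For the carbon left behind it has -0.05 e on C6 at the reactant end of the path and 0.01 e on C6 at the transition state.

What remains is the cost in energy. For everything that comes now, the level is ωB97M-V/def2-TZVP//B3LYP-D3(BJ)/def2-SVP in the gas phase and the energies are given in electronic energy, unless something else is named; a barrier is counted from the minimum at the reactant end of the path. Between the two ends the calculation finds a -3.9 kcal/mol reaction energy in electronic energy between the minima at the two ends of the path at ωB97M-V/def2-TZVP//B3LYP-D3(BJ)/def2-SVP in the gas phase. The height of the saddle point was evaluated with three functionals on one set of geometries. One of them yields a barrier of 40.5 kcal/mol in electronic energy above the minimum at the reactant end of the path at B3LYP-D3(BJ)/def2-SVP in the gas phase. Another yields a barrier of 42.3 kcal/mol in electronic energy above the minimum at the reactant end of the path at M06-2X/def2-TZVP//B3LYP-D3(BJ)/def2-SVP in the gas phase. The third, the reference for this text, comes to a barrier of 43.4 kcal/mol in electronic energy above the minimum at the reactant end of the path at ωB97M-V/def2-TZVP//B3LYP-D3(BJ)/def2-SVP in the gas phase. Against that number, the blind forecast of 37.0 kcal/mol for the barrier in electronic energy above the minimum at the reactant end of the path at ωB97M-V/def2-TZVP//B3LYP-D3(BJ)/def2-SVP in the gas phase was 6.4 kcal/mol too low.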